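What happens to this elimination when the aryl group on sulfur changes from 2-fluorophenyl to 3-chlorophenyl?

Begin with what the drawing shows. Here is the 2-fluorophenyl member: `Fc1ccccc1[S@@:3](=[O:8])[S:4][CH:7]1CCCC1>>Fc1ccccc1[S:3][OH:8].C1CC[C:7](=[S:4])C1`. S3 carries O8 and the aryl ring, and it is bonded to S4. S4 sits on C7, a carbon of a five-membered ring, and C7 bears H7. In the step, H7-O8 forms, while H7-C7 and S4-S3 break. C7-S4 rises to a double bond and S3-O8 drops to a single bond. The 3-chlorophenyl member is `[O:8]=[S@@:3]([S:4][CH:7]1CCCC1)c1cccc(Cl)c1`. Its cyclopentyl group, S4 and O8 are the same as in the other member. The one change is the aryl ring on S3, an atom that loses a bond. Fluorine stands ortho to S3 in one member, and chlorine stands meta to it in the other.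

From these structures alone, the forecaster reasoned that a ring pulling on S3 would do two opposing things. The pull should help S3 let go of S4, and it should also make O8 a poorer base for H7. The forecaster thought the two effects would largely offset each other. It expected the ortho fluorine to act more strongly on S3, but it also expected that fluorine to stabilise the reactant a little. The forecaster concluded that the two barriers would be about the same, with a narrow gap between them.

Here the level is ωB97M-V/def2-TZVP//B3LYP-D3(BJ)/def2-SVP in the gas phase, energies are told in electronic energy and a barrier is measured from the reactant at its lowest located minimum, save where something else is named. The blind forecast that the two barriers would come out about the same does not hold: the barrier in electronic energy above the reactant at its lowest located minimum at ωB97M-V/def2-TZVP//B3LYP-D3(BJ)/def2-SVP in the gas phase for the 2-fluorophenyl member, 28.3 kcal/mol, is lower than that for the 3-chlorophenyl member, 29.4 kcal/mol. As for the width of the gap, the blind forecast of 0.6 kcal/mol for the gap between the two barriers in electronic energy above the reactant at its lowest located minimum at ωB97M-V/def2-TZVP//B3LYP-D3(BJ)/def2-SVP in the gas phase came out 0.5 kcal/mol too small. Read from one member to the other, the barrier in electronic energy above the reactant at its lowest located minimum at ωB97M-V/def2-TZVP//B3LYP-D3(BJ)/def2-SVP in the gas phase of the 3-chlorophenyl member lies 1.1 kcal/mol above that of the 2-fluorophenyl member.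

Now look at each transition state. By bond order is meant the Wiberg bond order in the IAO basis, by charge the IAO charge, at B3LYP-D3(BJ)/def2-SVP. The aryl ring hangs on S3. The bonds to ask about are S4-S3, then H7-C7 and H7-O8. H7-O8, H7-C7 and S4-S3 are about equally far along at the transition state of the 2-fluorophenyl member, and at the transition state of the 3-chlorophenyl member, H7-O8, H7-C7 and S4-S3 are about equally far along. Side by side, the two members are about the same in the share of its change in bond order that H7-O8 has made, the share of its change in bond order that H7-C7 has made, the share of its change in bond order that S4-S3 has made, the charge on H7, the charge on C7, the charge on S4, the charge on S3 and the charge on O8, all at the transition state. On the position along the path, the transition state is central in both members.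

The step ends at `OSc1ccccc1F` and `S=C1CCCC1` for the 2-fluorophenyl member, and at `OSc1cccc(Cl)c1` and the same ring compound for the 3-chlorophenyl member. The reaction energy in electronic energy between the separate, relaxed molecules of the two sides at ωB97M-V/def2-TZVP//B3LYP-D3(BJ)/def2-SVP in the gas phase for the 2-fluorophenyl member, 14.1 kcal/mol, and that for the 3-chlorophenyl member, 14.9 kcal/mol, are about the same. A second pair of barriers closes the comparison: the barrier in electronic energy above the reactant at its lowest located minimum at B3LYP-D3(BJ)/def2-SVP in the gas phase for the 2-fluorophenyl member, 15.7 kcal/mol, and that for the 3-chlorophenyl member, 16.4 kcal/mol, are about the same.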